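Bonds to make and break in `C[C:5](C)=[CH:1][CH2:7][O:9][S@:3](=O)c1cccc(F)c1>>C[C:5](C)([CH:1]=[CH2:7])[S:3](=O)(c1cccc(F)c1)=[O:9]`: C5-S3 forms, C7-O9 breaks. As drawn, from left to right, this step is a [2,3] rearrangement of an allyl sulfinate to an allyl sulfone.

Left side to begin with. The reactant is a sulfinate ester. S3 carries three partners as drawn: an oxo oxygen, O9, and an aryl ring with a fluorine meta to the sulfur; the drawing also gives S3 a stereo mark. O9 is the ester oxygen, singly bonded to S3 and to C7. C7 is a methylene carbon joined to C1, and C1 carries one hydrogen and stands double-bonded to C5. C5 bears two methyl groups and no hydrogen. Read from the sulfur, this is a chain of five atoms, S3, O9, C7, C1, C5, with S3 at one end and C5 at the other.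

Now the right side. The product is a sulfone. S3 has four partners here: two oxo oxygens, the aryl ring and C5. The two oxygens are drawn alike, and the sulfur has no stereo mark in this drawing. O9 is one of those oxo oxygens, and O9-S3 rises to a double bond. C5 bears S3, C1 and the two methyl groups. C5-C1 drops to a single bond, and C1-C7 rises to a double bond. C7 is a methylene end with two hydrogens, bonded to C1 alone.

The geometries come from B3LYP-D3(BJ)/def2-SVP and stay the same at both levels; all energies are electronic energies in the gas phase; each reaction energy is taken between the reactant and the product, each at its lowest located minimum. This step's reaction energy reads 5.7 kcal/mol at B3LYP-D3(BJ)/def2-SVP and -7.0 kcal/mol at B3LYP-D3(BJ)/def2-TZVP: a shift of -12.7 kcal/mol; the reaction energy's sign turns between the two levels. Within the class, over 98 counted steps, the shift has a median of -14.5 kcal/mol, eight of ten from -15.4 kcal/mol to -12.7 kcal/mol; this step is among those counted and lies at the upper end of that span. With a further step of this class in hand, its reaction energy at B3LYP-D3(BJ)/def2-SVP less 14.5 kcal/mol stands for the one at B3LYP-D3(BJ)/def2-TZVP, give or take 1.8 kcal/mol, that span's farthest reach from its median; the margin tells how well the one level can stand in for the other in this class, not how accurate either is. On this step: 5.7 kcal/mol less 14.5 kcal/mol gives -8.8 kcal/mol, against -7.0 kcal/mol at B3LYP-D3(BJ)/def2-TZVP; the difference, 1.8 kcal/mol, is inside the margin; taken over unchanged, the value at B3LYP-D3(BJ)/def2-SVP would lie 12.7 kcal/mol from the one at B3LYP-D3(BJ)/def2-TZVP.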